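Read as drawn, `Clc1ccc([C:8]#[N+:7][S-:1])cc1.c1csc([C:5]#[CH:3])c1>>Clc1ccc(-[c:8]2[n:7][s:1][cH:3][c:5]2-c2cccs2)cc1` places a para-chlorophenyl group on C8 of the nitrile sulfide and a thienyl group on C5 of the alkyne. The step drawn here, read from left to right, is a 1,3-dipolar cycloaddition of a nitrile sulfide to an alkyne.

The nitrile sulfide is a chain of three heavy atoms: C8, N7 and S1. C8 carries the aryl group and is joined to N7 by a triple bond. N7 bears a formal positive charge and is singly bonded to S1, the terminal atom of the chain, which bears a formal negative charge. The chlorine stands on the benzene ring opposite the carbon attached to C8, and its bond to that ring is the same on both sides of the equation.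

The alkyne has two carbons, C5 and C3, joined by a triple bond. C5 is the internal carbon and bears the thiophene ring, attached through a ring carbon next to the ring sulfur. C3 is the terminal carbon and bears one hydrogen.

Two bonds form in this step: C8-C5, which joins the two carbons that carry ring substituents, and S1-C3, which joins the sulfur end of the chain to the carbon with the hydrogen. C8-N7 drops to a double bond, and C5-C3 drops to a double bond. The nitrogen-sulfur bond remains in place.

The product contains a new five-membered ring made up of one sulfur, one nitrogen and three carbons. In this ring, C8 bears the para-chlorophenyl group, C5 the thienyl group and C3 its hydrogen, while N7 and S1 carry no formal charge.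

In this class two molecules meet at the saddle point; level, geometries and harmonic frequencies: B3LYP-D3(BJ)/def2-SVP, gas phase; both barriers count from the separated molecules. Vibrations keep half a quantum each even at absolute zero: the zero-point energy; its change on the way to the saddle point goes into the barrier. This reaction's barrier: 5.6 kcal/mol in electronic energy, 6.0 kcal/mol with zero-point energy; the correction is +0.4 kcal/mol. In the 337 reactions counted for this class the median correction is +0.5 kcal/mol, four in five from +0.3 kcal/mol to +0.8 kcal/mol. What to try on a further reaction of the class: add 0.5 kcal/mol, allow a margin of 0.3 kcal/mol; at least four cases in five stayed inside that. 5.6 kcal/mol plus 0.5 kcal/mol makes 6.1 kcal/mol; computed: 6.0 kcal/mol; the gap, 0.1 kcal/mol, lies inside the margin.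

How often such an estimate holds was counted on some computed cases of the class; for further cases it may hold less often.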